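The one bond that has to be made in `C1COC([C:11](/[CH:1]=[CH:2]\[CH:4]=[CH:8]/[CH:10]=[CH2:3])=[CH2:5])O1>>C1COC(/[C:11]2=[CH:1]/[CH:2]=[CH:4]\[CH:8]=[CH:10]/[CH2:3][CH2:5]2)O1` is C3-C5, between the two methylene ends of the chain. No bond has to break outright; the rest is a shift of double bonds. C3-C10 drops to a single bond, and C11-C5 drops to a single bond at the other end. Inside the chain, C8-C4 drops to a single bond and C2-C1 drops to a single bond. C10-C8 rises to a double bond, C4-C2 rises to a double bond and C1-C11 rises to a double bond. The ring with its two oxygen atoms stays on C11 in both structures. The drawn product holds an eight-membered ring of carbon atoms.

How high is the saddle point between these two structures? From which point on the energy surface is that height counted, and how does the number move when the level of theory changes on the same geometries?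

As drawn, from left to right, this step is an 8 pi electrocyclic ring closure of an octatetraene. The barrier is counted from the lowest conformer of the tetraene; the reactant end of the computed path is a coiled form of the chain that lies above that conformer, so a height counted from that end is smaller and is not the barrier of the reaction.

Any height needs a stated convention, and here unless the sentence names something else, read every energy as electronic energy at ωB97M-V/def2-TZVP on geometries from B3LYP-D3(BJ)/def2-SVP in the gas phase and every barrier as measured from the reactant at its lowest located minimum. For this step the calculation finds a barrier of 13.0 kcal/mol above the reactant at its lowest located minimum, in electronic energy at ωB97M-V/def2-TZVP//B3LYP-D3(BJ)/def2-SVP in the gas phase.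

The minimum at the reactant end of the path is a starting point of its own. The same saddle point then carries a barrier of 5.9 kcal/mol above the minimum at the reactant end of the path, in electronic energy at ωB97M-V/def2-TZVP//B3LYP-D3(BJ)/def2-SVP in the gas phase.

Next comes the level of theory, with the geometries held as they are. The barrier in electronic energy above the reactant at its lowest located minimum in the gas phase, always with the saddle point and the minima on both sides as optimised at B3LYP-D3(BJ)/def2-SVP, comes to 9.6 kcal/mol at B3LYP-D3(BJ)/def2-SVP, 13.9 kcal/mol at B3LYP/6-31G(d), 9.3 kcal/mol at B3LYP-D3(BJ)/6-31G(d) and 13.0 kcal/mol at ωB97M-V/def2-TZVP. Two shifts can be read against the level of the geometries. On one side, going from B3LYP-D3(BJ)/def2-SVP to B3LYP/6-31G(d)//B3LYP-D3(BJ)/def2-SVP, in electronic energy in the gas phase, raises the barrier, counted from the reactant at its lowest located minimum, by 4.3 kcal/mol. On the other, going from B3LYP-D3(BJ)/def2-SVP to B3LYP-D3(BJ)/6-31G(d)//B3LYP-D3(BJ)/def2-SVP, in electronic energy in the gas phase, moves the barrier, counted from the reactant at its lowest located minimum, by 0.3 kcal/mol: the two values count as about the same.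

The step has a reaction energy that comes to -26.0 kcal/mol between the minima at the two ends of the path, in electronic energy at ωB97M-V/def2-TZVP//B3LYP-D3(BJ)/def2-SVP in the gas phase. The same step shows a reaction energy that comes to -23.8 kcal/mol between the minima at the two ends of the path, in electronic energy at B3LYP-D3(BJ)/def2-SVP in the gas phase.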